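`C1CC1[C:7]([CH:8]=[CH2:3])=[CH2:5].C/[CH:4]=[CH:6]/[N+](=O)[O-]`

Which groups sit at the reacting atoms? A cyclopropyl ring stands on C7, beside the methylene end C5, while a methyl group sits on C4 and a nitro group on C6. Drawn in full, the step is `C1CC1[C:7]([CH:8]=[CH2:3])=[CH2:5].C/[CH:4]=[CH:6]/[N+](=O)[O-]>>C[C@@H:4]1[CH2:3][CH:8]=[C:7](C2CC2)[CH2:5][C@H:6]1[N+](=O)[O-]`. Two bonds form, C3-C4 and C5-C6. C8-C7 rises to a double bond, C3-C8 drops to a single bond, C7-C5 drops to a single bond and C4-C6 drops to a single bond. As drawn, from left to right, this step is a Diels-Alder reaction.

What should this cost, looking at the structures alone? The forecaster reasoned that the strongly accepting nitro group would make the dienophile reactive toward the diene. The forecaster thought the cyclopropyl group on C7 a mild donor that would raise the reactivity of the diene. The forecaster judged that the methyl group on C4 would add a cost at the forming C3-C4 bond. It expected a barrier in the range of an activated dienophile with two substituents and an acyclic diene. It reasoned that turning two pi bonds into two sigma bonds would carry the step downhill. It expected the lost conjugation of the nitro group and of the diene to take back some of that gain, and it thought the methyl and nitro groups in the new ring would do the same, mistaking them for cis when they are in fact trans.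

A sceptic first asks which saddle point is meant: the endo one, its reacting atoms forming a ring of six. And on what footing is its height quoted? Unless something else is named, an energy here is an electronic energy at ωB97M-V/def2-TZVP on geometries from B3LYP-D3(BJ)/def2-SVP in the gas phase and a barrier is counted from the separated molecules. The calculation finds a barrier that comes to 16.6 kcal/mol in electronic energy above the separated molecules at ωB97M-V/def2-TZVP//B3LYP-D3(BJ)/def2-SVP in the gas phase. On the height of that climb, the blind forecast of 18.0 kcal/mol for the barrier in electronic energy above the separated molecules at ωB97M-V/def2-TZVP//B3LYP-D3(BJ)/def2-SVP in the gas phase lies 1.4 kcal/mol over the calculated value and counts as a hit.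

Does that height survive a change of method? One set of structures, the saddle point and the minima on both sides as optimised at B3LYP-D3(BJ)/def2-SVP, gives a barrier in electronic energy above the separated molecules in the gas phase of 8.4 kcal/mol at B3LYP-D3(BJ)/def2-SVP, 7.3 kcal/mol at PBE0-D3(BJ)/def2-SVP, 13.2 kcal/mol at ωB97X-D/def2-SVP, 18.1 kcal/mol at ωB97X-D/def2-TZVP and 16.6 kcal/mol at ωB97M-V/def2-TZVP. What does each change do on its own? First, in electronic energy in the gas phase, the change from B3LYP-D3(BJ)/def2-SVP to PBE0-D3(BJ)/def2-SVP//B3LYP-D3(BJ)/def2-SVP lowers the barrier, counted from the separated molecules, by 1.1 kcal/mol. Next, in electronic energy in the gas phase, the change from B3LYP-D3(BJ)/def2-SVP to ωB97X-D/def2-SVP//B3LYP-D3(BJ)/def2-SVP raises the barrier, counted from the separated molecules, by 4.8 kcal/mol. Last, in electronic energy in the gas phase, the change from B3LYP-D3(BJ)/def2-SVP to ωB97X-D/def2-TZVP//B3LYP-D3(BJ)/def2-SVP raises the barrier, counted from the separated molecules, by 9.7 kcal/mol.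

Does a continuum around the molecules move the barrier? The barrier, counted from the separated molecules, moves by 0.0 kcal/mol on the way from the gas phase into a conductor-like polarizable continuum model of acetonitrile, at B3LYP-D3(BJ)/def2-SVP, in electronic energy: the two values count as about the same. Likewise, the barrier, counted from the separated molecules, moves by 0.2 kcal/mol on the way from the gas phase into the SMD (solvation model based on density) continuum model of acetonitrile, at B3LYP-D3(BJ)/def2-SVP, in electronic energy: the two values count as about the same. The second solvent comes next: the barrier, counted from the separated molecules, moves by 0.1 kcal/mol on the way from the gas phase into a conductor-like polarizable continuum model of toluene, at B3LYP-D3(BJ)/def2-SVP, in electronic energy: the two values count as about the same. Finally, the barrier, counted from the separated molecules, moves by 0.6 kcal/mol on the way from the gas phase into the SMD (solvation model based on density) continuum model of toluene, at B3LYP-D3(BJ)/def2-SVP, in electronic energy: the two values count as about the same.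

Where does the step lead? The path ends with a -41.7 kcal/mol reaction energy in electronic energy between the minima at the two ends of the path at ωB97M-V/def2-TZVP//B3LYP-D3(BJ)/def2-SVP in the gas phase. The same path has a -38.8 kcal/mol reaction energy in electronic energy between the minima at the two ends of the path at B3LYP-D3(BJ)/def2-SVP in the gas phase. The two sides have a -50.0 kcal/mol reaction energy in electronic energy between the separate, relaxed molecules of the two sides at ωB97M-V/def2-TZVP//B3LYP-D3(BJ)/def2-SVP in the gas phase. The blind forecast of -36.0 kcal/mol for the reaction energy in electronic energy between the separate, relaxed molecules of the two sides at ωB97M-V/def2-TZVP//B3LYP-D3(BJ)/def2-SVP in the gas phase lies 14.0 kcal/mol over the calculated value.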